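Looking at the groups in `C[N-:9][N+:4]#[C:6]c1ccc(F)cc1.CC[C:1]#[CH:2]>>CC[c:1]1[c:6](-c2ccc(F)cc2)[n:4][n:9](C)[cH:2]1`: C6 carries a fluorophenyl group and is joined to N4 by a triple bond. N4 has a formal plus charge and links C6 to N9. N9 carries a methyl group and a formal minus charge. On the other molecule, C1 carries an ethyl group and C2 carries a single hydrogen, with a triple bond between the two. Two bonds form: C6-C1 and N9-C2. The product `CCc1cn(C)nc1-c1ccc(F)cc1` has a five-membered ring holding both nitrogens, with the ethyl and fluorophenyl groups on neighbouring ring carbons. As drawn, from left to right, this step is a 1,3-dipolar cycloaddition of a nitrile imine to an alkyne.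

The forecaster reasoned that the dipole would be high in energy and strongly nucleophilic, with a small frontier orbital gap to the alkyne. That gap should ease the addition. The aryl group on C6 was thought to steady the dipole and so add to the barrier. The forecaster judged that joining C6 to the substituted carbon C1 would be the less favoured orientation, which should add to the barrier again. For the other end of the step, the forecaster argued that two pi bonds would be traded for two new sigma bonds. It reasoned that the high-energy dipole would be consumed and an aromatic ring produced, and it expected those changes to release energy.

Now for the height of the climb. Here the level is ωB97M-V/def2-TZVP//B3LYP-D3(BJ)/def2-SVP in the gas phase, energies are told in electronic energy and a barrier is measured from the separated molecules, save where something else is named. The calculation arrives at a barrier of 8.3 kcal/mol above the separated molecules, in electronic energy at ωB97M-V/def2-TZVP//B3LYP-D3(BJ)/def2-SVP in the gas phase. The blind forecast of 11.5 kcal/mol for the barrier in electronic energy above the separated molecules at ωB97M-V/def2-TZVP//B3LYP-D3(BJ)/def2-SVP in the gas phase proved 3.2 kcal/mol too high.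

Next, the same saddle point under other levels. On the geometries optimised at B3LYP-D3(BJ)/def2-SVP, the saddle point's and those of the minima on both sides, the barrier in electronic energy above the separated molecules in the gas phase comes to 4.9 kcal/mol at B3LYP-D3(BJ)/def2-SVP, 3.5 kcal/mol at B3LYP-D3(BJ)/6-31G(d), 7.3 kcal/mol at B3LYP-D3(BJ)/def2-TZVP, 7.0 kcal/mol at M06-2X/6-31G(d) and 8.3 kcal/mol at ωB97M-V/def2-TZVP. Taking the geometry's own level as the reference, from B3LYP-D3(BJ)/def2-SVP to B3LYP-D3(BJ)/6-31G(d)//B3LYP-D3(BJ)/def2-SVP the barrier, counted from the separated molecules, falls by 1.4 kcal/mol; both barriers are in electronic energy in the gas phase. Same reference, another level: from B3LYP-D3(BJ)/def2-SVP to B3LYP-D3(BJ)/def2-TZVP//B3LYP-D3(BJ)/def2-SVP the barrier, counted from the separated molecules, rises by 2.4 kcal/mol; both barriers are in electronic energy in the gas phase. The third comparison runs the same way: from B3LYP-D3(BJ)/def2-SVP to M06-2X/6-31G(d)//B3LYP-D3(BJ)/def2-SVP the barrier, counted from the separated molecules, rises by 2.1 kcal/mol; both barriers are in electronic energy in the gas phase.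

Swapping the medium comes last. At B3LYP-D3(BJ)/def2-SVP, in electronic energy, a conductor-like polarizable continuum model of acetonitrile in place of the gas phase raises the barrier, counted from the separated molecules, by 1.7 kcal/mol. Beside it stands a second variant: at B3LYP-D3(BJ)/def2-SVP, in electronic energy, the SMD (solvation model based on density) continuum model of acetonitrile in place of the gas phase raises the barrier, counted from the separated molecules, by 1.6 kcal/mol. A second solvent enters here. At B3LYP-D3(BJ)/def2-SVP, in electronic energy, a conductor-like polarizable continuum model of toluene in place of the gas phase moves the barrier, counted from the separated molecules, by 1.0 kcal/mol: the two values count as about the same. Its other model completes the set: at B3LYP-D3(BJ)/def2-SVP, in electronic energy, the SMD (solvation model based on density) continuum model of toluene in place of the gas phase raises the barrier, counted from the separated molecules, by 1.3 kcal/mol.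

Then where the step leads. The path ends with a reaction energy that comes to -106.3 kcal/mol between the minima at the two ends of the path, in electronic energy at ωB97M-V/def2-TZVP//B3LYP-D3(BJ)/def2-SVP in the gas phase. The geometry's own level has a reaction energy that comes to -103.1 kcal/mol between the minima at the two ends of the path, in electronic energy at B3LYP-D3(BJ)/def2-SVP in the gas phase. The two sides show a reaction energy that comes to -111.4 kcal/mol between the separate, relaxed molecules of the two sides, in electronic energy at ωB97M-V/def2-TZVP//B3LYP-D3(BJ)/def2-SVP in the gas phase. The blind forecast of -77.0 kcal/mol for the reaction energy in electronic energy between the separate, relaxed molecules of the two sides at ωB97M-V/def2-TZVP//B3LYP-D3(BJ)/def2-SVP in the gas phase proved 34.4 kcal/mol too high.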